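`C=C[C:7]#[N+:6][O-:4].COC[CH:9]=[CH2:8]`

Which bonds have to be made and broken between the labelled atoms C7, N6, O4, C8 and C9 in `C=C[C:7]#[N+:6][O-:4].COC[CH:9]=[CH2:8]>>C=C[C:7]1=[N:6][O:4][C@H:9](COC)[CH2:8]1`? The step drawn here, read from left to right, is a 1,3-dipolar cycloaddition of a nitrile oxide to an alkene. Two bonds have to be made, C7-C8 and O4-C9, and no bond has to be broken outright. The nitrile oxide `C=C[C:7]#[N+:6][O-:4]` has a triple bond between C7 and N6. N6 carries a formal positive charge and is bonded to O4, which carries a formal negative charge. A vinyl group stands on C7. The alkene `[CH2:8]=[CH:9]COC` is allyl methyl ether, with its double bond between C8, a methylene end, and C9, which bears one hydrogen and the methoxymethyl group. In the product `C=C[C:7]1=[N:6][O:4][C@H:9](COC)[CH2:8]1`, C7-N6 drops to a double bond and C8-C9 drops to a single bond. The new bonds close a five-membered ring of C7, N6, O4, C9 and C8, and the drawn product carries no formal charge. C9 is a stereocentre there, drawn as one enantiomer, with O4, C8, the methoxymethyl group and a hydrogen as its four neighbours. A solvent model enters by single points alone, on the geometries optimised in the gas phase; all barriers rest on electronic energies from B3LYP-D3(BJ)/def2-SVP; the zero of every barrier is the separated molecules. For this step a barrier of 7.8 kcal/mol in the gas phase stands beside one of 9.4 kcal/mol in a conductor-like polarizable continuum model of acetonitrile; the shift with the change of medium is +1.6 kcal/mol. With 1,540 steps of this class counted, the shift of the barrier has +1.6 kcal/mol as its median and +0.8 kcal/mol to +3.0 kcal/mol as the span of eight in ten; this step is one of the counted; it lies within that span. For a further step that belongs to this class, the estimate of the barrier in the conductor-like model of acetonitrile is the value in the gas phase plus 1.6 kcal/mol; that estimate has a margin of 1.4 kcal/mol (so far does the span reach from its median); the margin tells how well the one medium's barrier can stand in for the other's, nothing on the continuum model's accuracy; more than half of the median shift is margin here (1.4 kcal/mol of 1.6 kcal/mol): the direction carries to a further step, the size much less so. Put to this step, the rule gives 7.8 kcal/mol plus 1.6 kcal/mol, or 9.4 kcal/mol: to the tenth the barrier computed in the conductor-like model of acetonitrile; without the 1.6 kcal/mol of the rule the gap is 1.6 kcal/mol.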